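The groups on the reacting atoms can be read straight from the drawing: `[BH3-:3][NH3+:4].c1ccc(/[CH:7]=[N:1]/c2ncco2)cc1>>[BH2:3][NH2:4].c1ccc([CH2:7][NH:1]c2ncco2)cc1`. The step drawn here, read from left to right, is a transfer of two hydrogens from an amine borane to an imine. The amine borane is a small molecule of one boron and one nitrogen joined by a single bond, with a formal negative charge on B3 and a formal positive charge on N4. B3 carries three hydrogens, and H3 is the one that changes place. N4 also carries three hydrogens, and H4 is the one that changes place from that end. Neither B3 nor N4 bears a carbon group. The imine has its double bond between C7 and N1. C7 carries one hydrogen and a phenyl ring. N1 carries no hydrogen, and its one substituent is a five-membered ring of one oxygen, one nitrogen and three carbons. That ring is joined to N1 through the ring carbon that stands between the ring oxygen and the ring nitrogen. In the step, H3 passes from boron to carbon: B3-H3 breaks and H3-C7 forms. H4 passes from one nitrogen to the other: H4-N4 breaks and H4-N1 forms. C7-N1 drops to a single bond. The phenyl ring and the five-membered ring keep all their bonds, and B3 and N4 stay joined to each other. New in the organic product is a ring-bearing amine: C7 now bears the former H3 beside its own hydrogen, and N1 bears the former H4. The other product is drawn without formal charges, with two hydrogens on B3 and two on N4. Geometries from B3LYP-D3(BJ)/def2-SVP; on them electronic energies in the gas phase, barriers from the separated molecules. Between B3LYP-D3(BJ)/def2-SVP and B3LYP-D3(BJ)/def2-TZVP this step's barrier moves by +4.1 kcal/mol: from 3.3 kcal/mol to 7.4 kcal/mol. The 44 steps of its class computed alike show +4.4 kcal/mol in the median for that change, eight of ten between +4.1 kcal/mol and +5.1 kcal/mol: this step lies at the lower edge of that span. In eight of ten or more of these steps the class's median, added to the barrier at B3LYP-D3(BJ)/def2-SVP, gave the barrier at B3LYP-D3(BJ)/def2-TZVP to within 0.7 kcal/mol: on a next step of the class computed alike allow for that much. Held against this step: the sum, 7.7 kcal/mol, lies 0.3 kcal/mol from the barrier at B3LYP-D3(BJ)/def2-TZVP, 7.4 kcal/mol: inside the allowance.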